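Which bonds change in the step `N[CH:6]=[O:9].CNC[CH3:3]>>CNC[CH2:3][CH:6](N)[OH:9]`, what barrier does it have, and what is to be allowed for on a further step of its class?

C6 is the carbon of formamide, `N[CH:6]=[O:9]`: it bears an amino group and one hydrogen, and it is doubly bonded to O9. C3 is the terminal methyl carbon of the ethyl group of ethylmethylamine, `CNC[CH3:3]`: it bears three hydrogens, H3 among them, and its one carbon neighbour is a methylene group on the amine nitrogen. That nitrogen also bears a hydrogen and a second methyl group, which stands apart from the reacting atoms. C3 has no heteroatom on it, and C6 has two. A class means here the same pattern of bonds that form, break or change their order, between the same elements; its members are steps of two public data sets, computed anew.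

The step joins the two molecules at these carbons. C6-C3 forms, a new carbon-carbon bond between the methyl end of the ethyl group and the formamide carbon. H3 passes from carbon to oxygen in the same step: C3-H3 breaks and O9-H3 forms. C6-O9 drops to a single bond. The reacting atoms C3, H3, O9 and C6 form a ring of four atoms at the saddle point. Neither nitrogen gains or loses a bond, and the amino group stays on C6 throughout. C6 has three neighbours in formamide and four in the product, `CNC[CH2:3][CH:6](N)[OH:9]`. What is new in that product is the C6-C3 bond and the hydroxyl group: C6 now bears the amino group, a hydrogen, the hydroxyl group and C3, and C3 is now a methylene group within an unbranched chain of three carbons.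

Geometries from B3LYP-D3(BJ)/def2-SVP; on them electronic energies in the gas phase, barriers from the separated molecules. At B3LYP/def2-SVP this step's barrier is 77.6 kcal/mol, at B3LYP-D3(BJ)/def2-SVP 72.7 kcal/mol: a move by -4.9 kcal/mol. Eight of ten of the 89 steps of its class computed alike show a move between -6.6 kcal/mol and -3.8 kcal/mol, with a median of -4.8 kcal/mol: this step lies inside that span. A next step of this class computed alike: its barrier at B3LYP/def2-SVP plus the class's median, give or take 1.8 kcal/mol, is what to expect at B3LYP-D3(BJ)/def2-SVP: it held in eight of ten or more of these steps. On this step itself 77.6 kcal/mol with the median added gives 72.8 kcal/mol, 0.1 kcal/mol from the 72.7 kcal/mol at B3LYP-D3(BJ)/def2-SVP: within that allowance; taken as it is, the barrier at B3LYP/def2-SVP misses that at B3LYP-D3(BJ)/def2-SVP by 4.9 kcal/mol; this step is itself among the 89 steps counted.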